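`[CH2:7]1[CH:6]([CH2:2][CH2:3][CH2:1][CH2:5]1)/[N+:4](=C/CCCCCNC(=O)c1ccccc1)[O-]`

The ring C6-C7-C5-C1-C3-C2 is the thing to watch in `[CH2:7]1[CH:6]([CH2:2][CH2:3][CH2:1][CH2:5]1)/[N+:4](=C/CCCCCNC(=O)c1ccccc1)[O-]`. What happens here is a cyclohexane ring moving out of its chair. All of its atoms are carbon, and C6 is the one ring atom with a substituent; the other five are plain methylene groups. C6 holds N4, the nitrogen of a nitrone: N4 carries an oxygen with a negative charge and a double bond to a chain carbon. That chain then runs through five methylene groups to a benzamide nitrogen, well away from the ring. The source of the structures and energies is OrbMol v2, which is a neural network potential. Questions for the drawing: which way does N4 point at the start? What shape does the ring end in? How does its total pucker go along the path? And what does the trip cost in each direction? The chair is the one in which N4 on C6 is equatorial. A chair stands at the start and a twist-boat at the end. The total pucker of the ring is 0.59 Å in the chair, 0.61 Å at the saddle point and 0.80 Å in the twist-boat. The potential was built to copy ωB97M-V with def2-TZVPD. Now for the energy ledger. Gas-phase electronic energy is meant, counted from the starting minimum. The ring crosses a 10.6 kcal/mol barrier on its way out of the chair. One initial conformer lies behind the barrier. Counted from the start, the final form is 6.0 kcal/mol higher. From the other side, the twist-boat faces 4.6 kcal/mol for the reverse step. This is the first leg of a ring inversion; the way on to the other chair was not computed.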